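Which bonds change in `C[C:2](C)=[C:3]=O.CC[C:8](C)=[C:7]=O>>CC[C@@:8]1(C)[C:3](=O)[C:2](C)(C)[C:7]1=O`, and what stands on the reacting atoms? In `C[C:2](C)=[C:3]=O`, C2 carries two methyl groups and is doubly bonded to C3, and C3 carries a doubly bonded oxygen. In `CC[C:8](C)=[C:7]=O`, C8 carries one methyl group and one ethyl group and is doubly bonded to C7, and C7 carries a doubly bonded oxygen. The step drawn here, read from left to right, is a [2+2] cycloaddition of two ketenes to a cyclobutane-1,3-dione. The product `CC[C:8]1(C)[C:3](=O)[C:2](C)(C)[C:7]1=O` is one molecule: a four-membered carbon ring with two ketone groups, one ethyl group and three methyl groups. Two bonds form, and each joins the carbonyl carbon of one ketene to the alkyl-bearing carbon of the other: C2-C7 is a new bond, and C3-C8 is a new bond. C2-C3 drops to a single bond, and C8-C7 drops to a single bond. The ring runs from C8 to C3, on to C2, on to C7 and back to C8. In the product, C2 has four carbon neighbours: its two methyl carbons, C3 and C7. C8 also has four: its methyl carbon, the methylene carbon of the ethyl group, C3 and C7. None of the ring carbons carries hydrogen. By reaction energy is meant the difference between the separate, relaxed molecules of the two sides; one set of geometries, optimised at B3LYP-D3(BJ)/def2-SVP, serves both levels; the energies are electronic, in the gas phase. For this step the calculation gives a reaction energy of -33.4 kcal/mol at B3LYP-D3(BJ)/def2-SVP and of -26.7 kcal/mol at B3LYP-D3(BJ)/def2-TZVP: a shift of +6.7 kcal/mol. In this class, with 52 steps counted, the same change of level shifts the reaction energy by +6.9 kcal/mol in the median, by +6.0 kcal/mol to +8.0 kcal/mol in eight of ten; this step is not among those counted; it lies inside that span. Given a further step of the class, the estimate of the reaction energy at B3LYP-D3(BJ)/def2-TZVP is the value at B3LYP-D3(BJ)/def2-SVP plus 6.9 kcal/mol, allowing 1.1 kcal/mol, that span's farthest reach from its median; such a margin covers the move from one level to the other and says nothing of the error left at the second. On this step: -33.4 kcal/mol plus 6.9 kcal/mol gives -26.5 kcal/mol; at B3LYP-D3(BJ)/def2-TZVP the calculation gives -26.7 kcal/mol, 0.2 kcal/mol away, inside the margin. With the geometries unchanged, a better level, ωB97M-V/def2-TZVP, gives this step a reaction energy of -34.6 kcal/mol.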